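Four bonds are at stake in `C[Se:9]c1ncco1.C1CC1[C:2](=[O:3])[O:4][OH:6]>>C[Se@:9](c1ncco1)=[O:6].C1CC1[C:2]([OH:3])=[O:4]`: Se9-O6 and H6-O3 form, O6-H6 and O6-O4 break. The step drawn here, read from left to right, is an oxidation of a selenide to the selenoxide by a peracid.

Look at the two molecules as drawn. `C[Se:9]c1ncco1` has a selenium atom, Se9, carrying a methyl group and a five-membered ring with one nitrogen and one oxygen in it. `[O:3]=[C:2]([O:4][OH:6])C1CC1` is the peracid: a three-membered carbon ring stands on C2, O3 is double-bonded to C2, and C2 also holds O4, which is joined to O6, which carries H6. O6 leaves O4 and ends on Se9, and H6 leaves O6 and ends on O3. On the acid side, C2-O3 drops to a single bond and O4-C2 rises to a double bond. The selenoxide is `C[Se@@](=O)c1ncco1`, the acid `O=C(O)C1CC1`.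

A synthetic chemist asks three plain things here. How high is the barrier to moving O6 over to Se9? How much energy separates the two ends of the path? How far do those numbers differ from level to level?

The saddle point and the minima on both sides were optimised at B3LYP-D3(BJ)/def2-SVP, and each other level named below is a single point on those structures. Here the level is B3LYP-D3(BJ)/def2-SVP in the gas phase, energies are told in electronic energy and a barrier is measured from the complex of the two partners, save where something else is named. For the transfer of O6, the calculation gives a barrier of 16.4 kcal/mol above the complex of the two partners, in electronic energy at B3LYP-D3(BJ)/def2-SVP in the gas phase.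

Now the single points, one level at a time. First comes a barrier of 12.5 kcal/mol above the complex of the two partners, in electronic energy at B3LYP/6-31G(d)//B3LYP-D3(BJ)/def2-SVP in the gas phase. Next comes a barrier of 13.5 kcal/mol above the complex of the two partners, in electronic energy at B3LYP/def2-SVP//B3LYP-D3(BJ)/def2-SVP in the gas phase. The third single point, with the dispersion term in place, has a barrier of 12.8 kcal/mol above the complex of the two partners, in electronic energy at B3LYP-D3(BJ)/def2-TZVP//B3LYP-D3(BJ)/def2-SVP in the gas phase. The fourth, with a different functional on that same basis set, has a barrier of 16.3 kcal/mol above the complex of the two partners, in electronic energy at PBE0-D3(BJ)/def2-TZVP//B3LYP-D3(BJ)/def2-SVP in the gas phase.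

Now the two ends of the path, in the same order. The level of the optimisation has a reaction energy that comes to -30.2 kcal/mol between the minima at the two ends of the path, in electronic energy at B3LYP-D3(BJ)/def2-SVP in the gas phase. The first single point has a reaction energy that comes to -27.6 kcal/mol between the minima at the two ends of the path, in electronic energy at B3LYP/6-31G(d)//B3LYP-D3(BJ)/def2-SVP in the gas phase. Next comes a reaction energy that comes to -30.1 kcal/mol between the minima at the two ends of the path, in electronic energy at B3LYP/def2-SVP//B3LYP-D3(BJ)/def2-SVP in the gas phase. For the third, the computed value is a reaction energy that comes to -35.3 kcal/mol between the minima at the two ends of the path, in electronic energy at B3LYP-D3(BJ)/def2-TZVP//B3LYP-D3(BJ)/def2-SVP in the gas phase. The fourth closes the set with a reaction energy that comes to -34.8 kcal/mol between the minima at the two ends of the path, in electronic energy at PBE0-D3(BJ)/def2-TZVP//B3LYP-D3(BJ)/def2-SVP in the gas phase.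

How far does each barrier sit from the one at the level of the optimisation? First the dispersion term on its own: at B3LYP-D3(BJ)/def2-SVP, in electronic energy, the D3(BJ) dispersion term raises the barrier, counted from the complex of the two partners, by 2.9 kcal/mol. For the first single point, from B3LYP-D3(BJ)/def2-SVP to B3LYP/6-31G(d)//B3LYP-D3(BJ)/def2-SVP the barrier, counted from the complex of the two partners, falls by 3.9 kcal/mol; both barriers are in electronic energy in the gas phase. For the third, from B3LYP-D3(BJ)/def2-SVP to B3LYP-D3(BJ)/def2-TZVP//B3LYP-D3(BJ)/def2-SVP the barrier, counted from the complex of the two partners, falls by 3.6 kcal/mol; both barriers are in electronic energy in the gas phase. For the fourth, from B3LYP-D3(BJ)/def2-SVP to PBE0-D3(BJ)/def2-TZVP//B3LYP-D3(BJ)/def2-SVP the barrier, counted from the complex of the two partners, moves by 0.1 kcal/mol: the two values count as about the same; both barriers are in electronic energy in the gas phase.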